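`COc1ccc([C:8](/[CH:6]=[CH:2]\[CH3:7])=[O:5])cc1>>COc1ccc(/[C:8](=[CH:6]/[CH:2]=[CH2:7])[OH:5])cc1`

`O=[N+]([O-])c1ccc([C:8](/[CH:6]=[CH:2]\[CH3:7])=[O:5])cc1>>O=[N+]([O-])c1ccc(/[C:8](=[CH:6]/[CH:2]=[CH2:7])[OH:5])cc1`

The two reactions shown share their class: either one, taken from left to right as drawn, is a [1,5] sigmatropic shift of hydrogen from a methyl group, cis to the carbonyl group, to the oxygen of an enone or enal, giving a dienol.

The single change between the two reactions is the aryl group on C8: the 4-methoxyphenyl member carries a 4-methoxyphenyl group there, and the 4-nitrophenyl member a 4-nitrophenyl group. On the left-hand side of each reaction stands the enone, in which C8 is the carbonyl carbon, double-bonded to O5 and single-bonded to C6. C6 is double-bonded to C2, and C2 bears the methyl carbon C7, which holds H7. On the right-hand side of each stands the dienol. The account of the bonds is the same for both members. H7-O5 forms, giving a hydroxyl group, and H7-C7 breaks. C7-C2 rises to a double bond, leaving C7 as a methylene end, and C6-C8 rises to a double bond. C2-C6 drops to a single bond, and C8-O5 drops to a single bond. On both sides the changed aryl group stands directly on C8, an atom whose bonds change. Within that group, the ring carbon bearing the methoxy group or the nitro group lies four bonds away from C8.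

In the solvent model no structure is relaxed again: reactants and products stand as optimised in the gas phase; two reaction energies within 1.0 kcal/mol of each other are too close to call; otherwise the more negative one is named as the lower; what is compared throughout is the electronic reaction energy at B3LYP-D3(BJ)/def2-SVP; both reaction energies are defined alike: the difference between the reactant and the product, each at its lowest located minimum, with the left-hand side subtracted.

For the reaction energy in the gas phase the calculation returns 10.7 kcal/mol for the 4-methoxyphenyl member and 8.4 kcal/mol for the 4-nitrophenyl member: the 4-nitrophenyl member is lower in reaction energy by 2.3 kcal/mol.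

In a conductor-like polarizable continuum model of acetonitrile the 4-methoxyphenyl member shows a reaction energy of 10.0 kcal/mol, the 4-nitrophenyl member one of 6.9 kcal/mol; the 4-nitrophenyl member's reaction energy is the lower of the two, by 3.1 kcal/mol.

The difference, the 4-nitrophenyl member's reaction energy less the 4-methoxyphenyl member's, is what a formal exchange would cost or give: the 4-nitrophenyl member's reaction forwards together with the 4-methoxyphenyl member's backwards.

Putting the conductor-like model of acetonitrile in place of the gas phase shifts the 4-methoxyphenyl member's reaction energy by -0.7 kcal/mol and the 4-nitrophenyl member's by -1.5 kcal/mol; the difference was -2.3 kcal/mol and becomes -3.1 kcal/mol: a change of 0.8 kcal/mol.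

From 120 reactions of this class 148 pairs were formed and counted: a reaction energy shifts by 1.1 kcal/mol in the median, a difference by 0.3 kcal/mol (sizes only); eight in ten differences change by 0.7 kcal/mol at most; a lower member can be named in the gas phase in 89 pairs: in the conductor-like model of acetonitrile the same member is lower in 85, the other in none, and the call is too close in 4; this pair is one of the pairs counted for the class.

Looking ahead to the next pair of this class, the difference in the gas phase is kept as the estimate in the conductor-like model of acetonitrile, with 0.7 kcal/mol either way covering eight cases out of ten; the ranking is kept in 85 of 89 ranked pairs; a difference changes by 0.3 kcal/mol in the median, a reaction energy on its own shifts by 1.1 kcal/mol: at least twice as much; agreement between the two settings is counted; the accuracy of the continuum model is a separate matter.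

This pair: a change of 0.8 kcal/mol in the difference, outside the 0.7 kcal/mol that covers eight pairs in ten; in the gas phase as in the conductor-like model of acetonitrile, the lower reaction energy belongs to the 4-nitrophenyl member.

How often such an estimate holds was counted on some computed cases of the class; for further cases it may hold less often.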